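On seeing the two structures, the forecaster thought that the partners would be a poor match.

The step as drawn is `N#CC[N:4]=[N+:8]=[N-:5].CN(C)C(=O)[CH:3]=[C:1](C)C>>CN(C)C(=O)[C@H:3]1[N:5]=[N:8][N:4](CC#N)[C:1]1(C)C`. As drawn, from left to right, this step is a 1,3-dipolar cycloaddition of an azide to an alkene. Partner A is `N#CC[N:4]=[N+:8]=[N-:5]`, which bears N4, N5 and N8, and partner B is `C[C:1](C)=[CH:3]C(=O)N(C)C`, which bears C1 and C3. Two bonds form, N4-C1 and N5-C3, and the product holds a ring of five atoms. N4 carries the cyanomethyl group, C1 carries two methyl groups, and C3 carries the dimethylamide group and one hydrogen. In the product, C1-C3 drops to a single bond and N4-N8 drops to a single bond.

What should the barrier be? The forecaster reasoned that the dimethylamide group on C3 would lower the empty orbital of the alkene and help the azide approach. It reasoned that the two methyl groups on C1 would push electron density back into the double bond. It argued that the cyanomethyl group would pull electron density from the dipole and weaken its nucleophilic end. The forecaster concluded that these effects together would make the step slow. It expected the need for a bond at the fully substituted C1 to add to the cost. The forecaster inferred a figure for the barrier from all of this.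

How long should the two forming bonds be at the saddle point? The forecaster reasoned that the terminal nitrogen N5 could approach C3 closely at the carbon that bears the amide. N5-C3 should therefore be the shorter of the two. N4-C1 should be the longer, since it would have to form at the dimethyl carbon.

Where should the saddle point lie on the path? The forecaster pictured bonds that would be partly formed, with the ring still open and the azide still close to linear. It concluded that the saddle point would be central.

Now for the energy of the climb. Energies are given in free energy (harmonic, 1 M) at ωB97M-V/def2-TZVP//B3LYP-D3(BJ)/def2-SVP in the gas phase and a barrier is counted from the separated molecules, unless something else is named. The electronic side comes from the cost of distorting each partner and from what the distorted pair then gives back. The 21.1 kcal/mol of electronic energy to distort partner A, the 8.8 kcal/mol of electronic energy to distort partner B and the electronic interaction energy of -19.1 kcal/mol between them add up to the barrier of 10.8 kcal/mol in electronic energy above the separated molecules at B3LYP-D3(BJ)/def2-SVP in the gas phase. The frontier orbitals of the separate partners are the next thing to look at. The gap from the HOMO of partner B to the LUMO of partner A at B3LYP-D3(BJ)/def2-SVP, 4.8 eV, is smaller than the gap from the HOMO of partner A to the LUMO of partner B at B3LYP-D3(BJ)/def2-SVP, 7.2 eV. For the climb as the opening question put it, the calculation arrives at a barrier of 30.4 kcal/mol above the separated molecules, in free energy (harmonic, 1 M) at ωB97M-V/def2-TZVP//B3LYP-D3(BJ)/def2-SVP in the gas phase. The blind forecast of 30.0 kcal/mol for the barrier in free energy (harmonic, 1 M) above the separated molecules at ωB97M-V/def2-TZVP//B3LYP-D3(BJ)/def2-SVP in the gas phase was 0.4 kcal/mol too low, which counts as a hit.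

What does the whole step yield once the ring is closed? The calculation has a reaction energy that comes to -13.2 kcal/mol between the separate, relaxed molecules of the two sides, in free energy (harmonic, 1 M) at ωB97M-V/def2-TZVP//B3LYP-D3(BJ)/def2-SVP in the gas phase.

Next come the two new bonds in the optimised structure of the saddle point. The transition state has N4-C1 measuring 2.16 Å at the transition state. The forecast of 2.38 Å for N4-C1 was 0.22 Å too long. The second new bond, on the carbon with the amide, comes out with N5-C3 measuring 2.18 Å. The forecast of 2.08 Å for N5-C3 was 0.10 Å too short, which counts as a hit. For comparison, the closed ring has N4-C1 measuring 1.48 Å at the product end of the path, and its partner in the ring has N5-C3 measuring 1.50 Å.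

That leaves the place of the saddle point on the path. By bond order is meant the Wiberg bond order in the IAO basis, by charge the IAO charge, at B3LYP-D3(BJ)/def2-SVP. The calculation has an N4-C1 bond order of 0.30 at the transition state and an N5-C3 bond order of 0.34. The bonds of the two partners stand at an N4-N8 bond order of 1.40, a C1-C3 bond order of 1.44 and an N8-N5 bond order of 2.10. Between the two molecules, partner B has given up 0.09 e of charge at the transition state, and partner A has taken up 0.09 e of charge at the transition state. The path runs in one stage. N4-C1 has covered 32% of the way to its product bond order at the transition state, and N5-C3 has covered 35% of the way to its product bond order. On average the two forming bonds stand at 34% of their change in bond order. The blind forecast that the transition state would be central does not hold: the saddle point is early.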